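How far does the barrier of this step, `CCC[C:5]#[N+:7][S-:1].c1coc([CH:3]=[CH2:8])c1>>CCC[C:5]1=[N:7][S:1][C@@H:3](c2ccco2)[CH2:8]1`, move between two kinds of calculation, and what do I allow for on a next step of its class?

Let us start with the bonds. Two bonds have to be made, C5-C8 and S1-C3, and no bond breaks outright, while C5-N7 drops to a double bond and C8-C3 drops to a single bond. As drawn, from left to right, this step is a 1,3-dipolar cycloaddition of a nitrile sulfide to an alkene.

Take the molecules one at a time. The reacting part of the nitrile sulfide is a chain of three atoms, C5, N7 and S1, with a triple bond from carbon to nitrogen and a single bond from nitrogen to sulfur. N7 carries a formal positive charge and S1 a formal negative one. A propyl group stands on C5, which has no hydrogen.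

The alkene is a vinyl group on a furan ring, a five-membered ring with one oxygen. C3 is the inner vinyl carbon: it has one hydrogen and is bonded to the ring carbon next to that oxygen. C8 is the outer vinyl carbon, a methylene end with two hydrogens. The furan ring has no bond that changes as drawn.

Now watch the pairing: the carbon end of the chain meets the methylene end, and the sulfur end meets the carbon that bears the furan ring. New in the product is a five-membered ring of C5, N7, S1, C3 and C8, with no formal charges left. C3 now bears sulfur, the furan ring and one hydrogen, and is drawn as a stereocentre.

Both barriers are electronic energies in the gas phase, counted from the separated molecules, on geometries from B3LYP-D3(BJ)/def2-SVP. 9.9 kcal/mol at M06-2X/def2-TZVP, 8.6 kcal/mol at ωB97M-V/def2-TZVP: this step's barrier moves by -1.3 kcal/mol between the two. Of its class 453 steps are computed alike: for them that move has a median of -1.4 kcal/mol, and eight of ten lie between -2.0 kcal/mol and -0.9 kcal/mol: this step lies inside that span. In eight of ten or more of these steps the class's median, added to the barrier at M06-2X/def2-TZVP, gave the barrier at ωB97M-V/def2-TZVP to within 0.6 kcal/mol: on a next step of the class computed alike allow for that much. On this step itself 9.9 kcal/mol with the median added gives 8.5 kcal/mol, 0.1 kcal/mol from the 8.6 kcal/mol at ωB97M-V/def2-TZVP: within that allowance.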